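`CC1(C)[CH:8]=[CH:9][CH:3]=[CH:1]1.COC(=O)[CH:4]=[CH2:6]`

Bonds to make: C8-C6 and C1-C4, in `CC1(C)[CH:8]=[CH:9][CH:3]=[CH:1]1.COC(=O)[CH:4]=[CH2:6]>>COC(=O)[C@@H:4]1[C@H:1]2C(C)(C)[C@H:8]([CH:9]=[CH:3]2)[CH2:6]1`. Nothing breaks outright. C8-C9 drops to a single bond, C3-C1 drops to a single bond, C6-C4 drops to a single bond, and C9-C3 rises to a double bond.

The step drawn here, read from left to right, is a Diels-Alder reaction.

Reading the drawing: C8 and C1 are both bonded to the ring carbon with the two methyl groups, so that carbon ends up as a bridge between them. C4 carries the ester group and gets bonded to C1, while the methylene end C6 gets bonded to C8. In the calculation, the reacting atoms form a ring of six atoms at the transition state, and its shape is endo, with the ester carbonyl s-cis to the reacting double bond beside it.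

What's open: how high is the barrier at this one saddle point? Does the number stay put when the geometries stay and the energy method changes? How far does a continuum medium move it? And where does the step end up?

Convention for these notes: the level is ωB97M-V/def2-TZVP//B3LYP-D3(BJ)/def2-SVP in the gas phase, the energies are given in electronic energy and a barrier is counted from the separated molecules, unless something else is named.

The climb to the saddle point comes out as a 15.5 kcal/mol barrier in electronic energy above the separated molecules at ωB97M-V/def2-TZVP//B3LYP-D3(BJ)/def2-SVP in the gas phase.

Now hold the structures fixed and swap the energy method. With the saddle point and the minima on both sides kept as optimised at B3LYP-D3(BJ)/def2-SVP, the barrier in electronic energy above the separated molecules in the gas phase comes to 10.0 kcal/mol at B3LYP-D3(BJ)/def2-SVP, 20.8 kcal/mol at B3LYP/6-31G(d), 13.5 kcal/mol at M06-2X/6-311+G(d,p), 11.6 kcal/mol at M06-2X/6-31G(d) and 15.5 kcal/mol at ωB97M-V/def2-TZVP.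

I want each of those read against the number from the method that made the geometries, so here are the gaps one by one. For the first entry on my list, set against B3LYP-D3(BJ)/def2-SVP, B3LYP/6-31G(d)//B3LYP-D3(BJ)/def2-SVP raises the barrier, counted from the separated molecules, by 10.8 kcal/mol; both barriers are in electronic energy in the gas phase. Next, set against B3LYP-D3(BJ)/def2-SVP, M06-2X/6-31G(d)//B3LYP-D3(BJ)/def2-SVP raises the barrier, counted from the separated molecules, by 1.6 kcal/mol; both barriers are in electronic energy in the gas phase. And for the third, set against B3LYP-D3(BJ)/def2-SVP, M06-2X/6-311+G(d,p)//B3LYP-D3(BJ)/def2-SVP raises the barrier, counted from the separated molecules, by 3.5 kcal/mol; both barriers are in electronic energy in the gas phase.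

One last question on the barrier remains, with four settings to go through. At B3LYP-D3(BJ)/def2-SVP, in electronic energy, a conductor-like polarizable continuum model of acetonitrile in place of the gas phase moves the barrier, counted from the separated molecules, by 0.1 kcal/mol: the two values count as about the same. Keeping that solvent and swapping the model, at B3LYP-D3(BJ)/def2-SVP, in electronic energy, the SMD (solvation model based on density) continuum model of acetonitrile in place of the gas phase moves the barrier, counted from the separated molecules, by 0.7 kcal/mol: the two values count as about the same. Now the other solvent: at B3LYP-D3(BJ)/def2-SVP, in electronic energy, a conductor-like polarizable continuum model of toluene in place of the gas phase moves the barrier, counted from the separated molecules, by 0.1 kcal/mol: the two values count as about the same. Its second model is the final setting: at B3LYP-D3(BJ)/def2-SVP, in electronic energy, the SMD (solvation model based on density) continuum model of toluene in place of the gas phase moves the barrier, counted from the separated molecules, by 1.0 kcal/mol: the two values count as about the same.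

Where does the step lead?

The step ends with a reaction energy that comes to -26.5 kcal/mol in electronic energy between the minima at the two ends of the path at ωB97M-V/def2-TZVP//B3LYP-D3(BJ)/def2-SVP in the gas phase.

The path has a reaction energy that comes to -22.3 kcal/mol in electronic energy between the minima at the two ends of the path at B3LYP-D3(BJ)/def2-SVP in the gas phase.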